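In `ClC(Cl)(Cl)[C:2]([O:6][C@H:9](c1ccc(Br)cc1)[CH:5]=[CH2:7])=[NH:3]>>ClC(Cl)(Cl)[C:2](=[O:6])[NH:3][CH2:7]/[CH:5]=[CH:9]/c1ccc(Br)cc1`, the bond to be made is N3-C7 and the bond to be broken is O6-C9. As drawn, from left to right, this step is a [3,3]-sigmatropic rearrangement of an allylic imidate to an amide (the Overman type). In the reactant, C2 carries a trichloromethyl group, a double bond to N3 and a single bond to O6, and N3 bears one hydrogen. O6 links C2 to C9, a stereocentre that carries one hydrogen, a para-bromophenyl group and C5. C5 and C7 make up a vinyl group, with C7 as its methylene end. In the product, O6 is the carbonyl oxygen on C2 and N3 is the amide nitrogen, joined to C2 and to C7. C2-O6 rises to a double bond, and N3-C2 drops to a single bond. C5-C7 drops to a single bond, which leaves C7 as a methylene group between N3 and C5. C9-C5 rises to a double bond, drawn trans, with the para-bromophenyl group and one hydrogen on C9. C9 is no longer a stereocentre in the product. At the saddle point, N3, C2, O6, C9, C5 and C7 form a ring of six atoms with a chair shape. The geometries are those optimised in the gas phase, and a solvent model enters by single-point energies on them; all barriers rest on electronic energies from B3LYP-D3(BJ)/def2-SVP; as its zero a barrier has the reactant at its lowest located minimum. This step's barrier is 25.4 kcal/mol in the gas phase and 21.8 kcal/mol in a conductor-like polarizable continuum model of acetonitrile: the change of medium shifts the barrier by -3.6 kcal/mol. With 395 steps of this class counted, the median of the shifts is -1.9 kcal/mol, and -3.3 kcal/mol to -0.4 kcal/mol is the span of eight in ten; this step, itself counted, lies below that span. When a further step of the class is taken up, take 1.9 kcal/mol off its barrier in the gas phase to estimate the one in the conductor-like model of acetonitrile; that estimate has a margin of 1.5 kcal/mol, the farthest that the span runs from its median; what the margin covers is the shift's spread among the counted steps, not a model's error; the margin of this class is larger than half of its median shift (1.5 kcal/mol against 1.9 kcal/mol): in eight of ten counted steps the barrier shifts the same way, by -3.3 kcal/mol at one end and -0.4 kcal/mol at the other. With this step's own numbers the rule reads 25.4 kcal/mol less 1.9 kcal/mol, or 23.5 kcal/mol, while the conductor-like model of acetonitrile gives 21.8 kcal/mol, so that 1.7 kcal/mol lies between the two, outside the margin; the barrier in the gas phase, left as it is, lies 3.6 kcal/mol from the value computed in the conductor-like model of acetonitrile. With the geometries unchanged, a better level, ωB97M-V/def2-TZVP, gives this step a gas-phase barrier of 32.5 kcal/mol.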